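Let us start with what stands on the board. The reactant `CCC[C:4]1=[CH:3][CH:1]=[CH:7]C[CH2:2]1` is a six-membered carbon ring that holds a conjugated diene, and the propyl chain sits on C4, at one end of that diene. Next to C4, outside the diene, is the methylene carbon C2, and it carries H2. At the other end of the diene is C7, a ring carbon with one hydrogen of its own, and its other neighbour is the second methylene of the ring. In the product `CCC[C:4]1=[CH:2]C[CH2:7][CH:1]=[CH:3]1` we find the former H2 on C7.

So we can read off the bonds. H2-C2 breaks and H2-C7 forms. C2-C4 rises to a double bond, C4-C3 drops to a single bond, C3-C1 rises to a double bond, and C1-C7 drops to a single bond. The diene has moved round the ring by one position, and the propyl chain on C4 is now on an inner carbon of it.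

The saddle point and the two minima were optimised at B3LYP-D3(BJ)/def2-SVP, and every other level we look at is a single point on those geometries. Before any energy, our convention: energies are given in electronic energy at B3LYP-D3(BJ)/def2-SVP in the gas phase, unless something else is named, and a barrier is counted from the reactant at its lowest located minimum.

What is open, then? How high is the barrier for moving H2 from C2 to C7? And how far does the answer depend on the level we name with it?

We begin with the dispersion term, within the level of the geometry: at B3LYP-D3(BJ)/def2-SVP, in electronic energy, the D3(BJ) dispersion term moves the barrier, counted from the reactant at its lowest located minimum, by 0.5 kcal/mol, which counts as about the same. Then we take the three triple-zeta levels by name, one after another. Set against B3LYP-D3(BJ)/def2-SVP, M06-2X/def2-TZVP//B3LYP-D3(BJ)/def2-SVP raises the barrier, counted from the reactant at its lowest located minimum, by 1.6 kcal/mol, both in electronic energy in the gas phase. Set against B3LYP-D3(BJ)/def2-SVP, PBE0-D3(BJ)/def2-TZVP//B3LYP-D3(BJ)/def2-SVP lowers the barrier, counted from the reactant at its lowest located minimum, by 1.7 kcal/mol, both in electronic energy in the gas phase. Set against B3LYP-D3(BJ)/def2-SVP, ωB97X-D/def2-TZVP//B3LYP-D3(BJ)/def2-SVP raises the barrier, counted from the reactant at its lowest located minimum, by 2.0 kcal/mol, both in electronic energy in the gas phase.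

Now we can write the barriers themselves next to the arrow, in that same order: on the geometries optimised at B3LYP-D3(BJ)/def2-SVP, the saddle point's and those of the minima on both sides, the barrier in electronic energy above the reactant at its lowest located minimum in the gas phase comes to 43.9 kcal/mol at B3LYP-D3(BJ)/def2-SVP, 44.4 kcal/mol at B3LYP/def2-SVP, 45.5 kcal/mol at M06-2X/def2-TZVP, 42.2 kcal/mol at PBE0-D3(BJ)/def2-TZVP and 46.0 kcal/mol at ωB97X-D/def2-TZVP.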